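`O=[N+]([O-])c1ccc([C@@H:4]2[CH2:7][C:8](C(F)(F)F)=[N:5]2)cc1`

The four-membered ring of the reactant holds C4, C7, C8 and N5. C4 carries a hydrogen and a nitrophenyl group, with the nitro group para to the ring attachment. C7 is a methylene carbon between C4 and C8. C8 carries the trifluoromethyl group and is joined to N5 by a double bond, and N5 closes the ring by its single bond to C4. Drawn in full, the step is `O=[N+]([O-])c1ccc([C@@H:4]2[CH2:7][C:8](C(F)(F)F)=[N:5]2)cc1>>O=[N+]([O-])c1ccc(/[CH:4]=[N:5]\[C:8](C(F)(F)F)=[CH2:7])cc1`. As drawn, from left to right, this step is a four-electron ring opening of a 1-azetine. Reading the two sides against each other, C7-C4 breaks. C7-C8 rises to a double bond, N5-C4 rises to a double bond, and C8-N5 drops to a single bond. The product is an open chain with the nitrophenyl group still on C4 and the trifluoromethyl group still on C8, and C7 is now a methylene end.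

How high is the saddle point between these two structures? What number does that height take in each kind of energy, and what number with each method on the same geometries? And where does the path end?

A convention comes first: unless something else is named, an energy here is an electronic energy at ωB97M-V/def2-TZVP on geometries from B3LYP-D3(BJ)/def2-SVP in the gas phase, and a barrier is counted from the reactant at its lowest located minimum. On this footing, the climb to the saddle point comes out as a barrier in electronic energy above the reactant at its lowest located minimum at ωB97M-V/def2-TZVP//B3LYP-D3(BJ)/def2-SVP in the gas phase that comes to 39.2 kcal/mol.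

Zero-point energy is the vibrational energy that a molecule retains even in its lowest vibrational state. With this term included, the step has a barrier in electronic energy with zero-point energy above the reactant at its lowest located minimum at ωB97M-V/def2-TZVP//B3LYP-D3(BJ)/def2-SVP in the gas phase that comes to 37.4 kcal/mol. Enthalpy brings a barrier in enthalpy above the reactant at its lowest located minimum at ωB97M-V/def2-TZVP//B3LYP-D3(BJ)/def2-SVP in the gas phase that comes to 37.4 kcal/mol. The next kind of energy is free energy, where the calculation gives a barrier in free energy (harmonic, 1 atm) above the reactant at its lowest located minimum at ωB97M-V/def2-TZVP//B3LYP-D3(BJ)/def2-SVP in the gas phase that comes to 37.8 kcal/mol. The treatment of the low modes then leads to a barrier in free energy (low modes after Grimme, 1 atm) above the reactant at its lowest located minimum at ωB97M-V/def2-TZVP//B3LYP-D3(BJ)/def2-SVP in the gas phase that comes to 37.6 kcal/mol. A change of standard state comes next, and the step shows a barrier in free energy (harmonic, 1 M) above the reactant at its lowest located minimum at ωB97M-V/def2-TZVP//B3LYP-D3(BJ)/def2-SVP in the gas phase that comes to 37.8 kcal/mol. With both changes in place, the saddle point stands at a barrier in free energy (low modes after Grimme, 1 M) above the reactant at its lowest located minimum at ωB97M-V/def2-TZVP//B3LYP-D3(BJ)/def2-SVP in the gas phase that comes to 37.6 kcal/mol.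

The same series can be viewed from the method that produced the geometries. There, going from electronic energy to electronic energy with zero-point energy at B3LYP-D3(BJ)/def2-SVP in the gas phase lowers the barrier, counted from the reactant at its lowest located minimum, by 1.8 kcal/mol. On that footing, going from electronic energy to enthalpy at B3LYP-D3(BJ)/def2-SVP in the gas phase lowers the barrier, counted from the reactant at its lowest located minimum, by 1.8 kcal/mol. For the final free energy of the series, going from electronic energy to free energy (low modes after Grimme, 1 M) at B3LYP-D3(BJ)/def2-SVP in the gas phase lowers the barrier, counted from the reactant at its lowest located minimum, by 1.6 kcal/mol.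

The method itself is the next thing to vary, with the atoms left where they are. Keeping the structures of the saddle point and of the minima on both sides as B3LYP-D3(BJ)/def2-SVP gave them, the barrier in electronic energy above the reactant at its lowest located minimum in the gas phase is 33.5 kcal/mol at B3LYP-D3(BJ)/def2-SVP, 33.5 kcal/mol at B3LYP-D3(BJ)/def2-TZVP, 38.7 kcal/mol at M06-2X/6-311+G(d,p), 38.7 kcal/mol at M06-2X/6-31G(d) and 39.2 kcal/mol at ωB97M-V/def2-TZVP. Each entry can also be placed as a shift. In the first case, set against B3LYP-D3(BJ)/def2-SVP, B3LYP-D3(BJ)/def2-TZVP//B3LYP-D3(BJ)/def2-SVP moves the barrier, counted from the reactant at its lowest located minimum, by 0.0 kcal/mol, which counts as about the same, both in electronic energy in the gas phase. The second case is this: set against B3LYP-D3(BJ)/def2-SVP, M06-2X/6-311+G(d,p)//B3LYP-D3(BJ)/def2-SVP raises the barrier, counted from the reactant at its lowest located minimum, by 5.2 kcal/mol, both in electronic energy in the gas phase. For the remaining case, set against B3LYP-D3(BJ)/def2-SVP, M06-2X/6-31G(d)//B3LYP-D3(BJ)/def2-SVP raises the barrier, counted from the reactant at its lowest located minimum, by 5.2 kcal/mol, both in electronic energy in the gas phase.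

The path ends at the open chain. The step has a -8.4 kcal/mol reaction energy in electronic energy between the minima at the two ends of the path at B3LYP-D3(BJ)/def2-SVP in the gas phase. The step also shows a -2.4 kcal/mol reaction energy in electronic energy between the minima at the two ends of the path at ωB97M-V/def2-TZVP//B3LYP-D3(BJ)/def2-SVP in the gas phase.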